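Let us begin with what the forecaster could see, and what not. It had the two drawn structures, the list of bonds that change, the method and the medium. It had no energy, no length and no bond order. You are in the same position for a moment, so look at the drawing with me.

The starting molecule is `O=[CH:6][NH:1]C[C:7](O)=[O:4]`. A formyl group sits on the nitrogen N1, and a methylene group links N1 to the acid carbon C7, which carries a hydroxyl group and the doubly bonded oxygen O4. The product is `O=[CH:6][O:4][C@:7]1(O)C[NH:1]1`. What has to happen between them? N1-C7 forms, and this gives a ring of three atoms in the drawn product: N1, the methylene carbon and C7. C6-O4 forms, so the formyl carbon ends up on oxygen. N1-C6 breaks. C7-O4 drops to a single bond. The reacting atoms N1, C6, O4 and C7 make up a ring of four atoms.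

How did the forecaster reason from there? The forecaster pictured the formyl carbon passing from nitrogen to oxygen while the nitrogen swings onto the acid carbon. It reasoned that the product gives up both the conjugation of the amide and the carbonyl group of the acid. It reasoned further that a carbon held by two heteroatoms at once in a four-centre array should overlap poorly with both, so the barrier should be very high. For the geometry, the forecaster thought that the new carbon-oxygen bond would be advanced yet still stretched. The ring-closing bond from nitrogen was expected to be the longer of the two, since the forecaster judged that its carbon would only be starting to give up its carbonyl character. And because the forecaster assumed a costly product, it concluded that the saddle point would be late.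

Now the computed geometry. Where does the ring-closing bond stand? The optimised saddle point has an N1-C7 distance of 1.57 Å at the transition state, to be set beside an N1-C7 distance of 1.44 Å at the product end of the path. On this bond, the blind forecast of 1.90 Å for N1-C7 at the transition state was 0.33 Å too long.

And the bond that takes up the formyl carbon? Here the calculation finds a C6-O4 distance of 1.71 Å, against a C6-O4 distance of 1.36 Å at the product end of the path. The blind forecast of 1.75 Å for C6-O4 at the transition state was 0.04 Å too long, which counts as a hit. The bond that lets the formyl carbon go shows an N1-C6 distance of 1.71 Å, and it starts from an N1-C6 distance of 1.37 Å at the reactant end of the path.

Lengths are one measure; bond orders are another, and you need to know which kind is meant: the charges are IAO charges and the bond orders are of Wiberg's kind, in the IAO basis, at B3LYP-D3(BJ)/def2-SVP. By that measure, the bond order of C6-O4 at the transition state, 0.52, is smaller than that of N1-C7, 0.70. The old carbonyl bond has a bond order of 1.13 for C7-O4 at the transition state. How far has each bond come? N1-C7 has covered 71% of the way to its product bond order, while C6-O4 has covered 50% of the way to its product bond order. For the breaking bond, N1-C6 has covered 52% of the way to its product bond order. Over the whole set, the three forming and breaking bonds have made 58% of their change in bond order on average, and along the path the bonds change in one stage. That brings us to the place of the saddle point on the path: the blind forecast that the transition state would be late does not hold: this is a central transition state.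

Do the charges move much on the way? On the acid carbon you find a charge of 0.51 e on C7 at the reactant end of the path and a charge of 0.53 e on C7 at the transition state. On the oxygen that receives the formyl group there is a charge of -0.45 e on O4 at the reactant end of the path and a charge of -0.52 e on O4 at the transition state.

The energy is left. A word on conventions before it: unless something else is named, an energy here is an electronic energy at ωB97M-V/def2-TZVP on geometries from B3LYP-D3(BJ)/def2-SVP in the gas phase, and a barrier is counted from the minimum at the reactant end of the path. What does the product cost? The computed answer is a 43.1 kcal/mol reaction energy in electronic energy between the minima at the two ends of the path at ωB97M-V/def2-TZVP//B3LYP-D3(BJ)/def2-SVP in the gas phase. And how high is the saddle point? The path passes over a 73.4 kcal/mol barrier in electronic energy above the minimum at the reactant end of the path at ωB97M-V/def2-TZVP//B3LYP-D3(BJ)/def2-SVP in the gas phase. As to the height, the blind forecast of 70.0 kcal/mol for the barrier in electronic energy above the minimum at the reactant end of the path at ωB97M-V/def2-TZVP//B3LYP-D3(BJ)/def2-SVP in the gas phase was 3.4 kcal/mol too low.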